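In `C[C:8]1(C)[O:7][CH:9]=[C:1]1Br>>C[C:8](C)=[C:1](Br)[CH:9]=[O:7]`, no bond has to be made between atoms that are apart in the reactant, and the one bond to be broken is O7-C8. The step drawn here, read from left to right, is a four-electron ring opening of a 2H-oxete. The reactant `C[C:8]1(C)[O:7][CH:9]=[C:1]1Br` is a four-membered ring of O7, C8, C1 and C9, in which oxygen is joined to C8 and C9 and a carbon-carbon double bond links C9 and C1. C8 carries two methyl groups, C1 a bromine atom and C9 a hydrogen atom. The product `C[C:8](C)=[C:1](Br)[CH:9]=[O:7]` is an open-chain aldehyde. O7-C9 rises to a double bond, the carbonyl group of that aldehyde. C1-C8 rises to a double bond, which joins the carbon with the two methyl groups to the carbon with the bromine atom. C9-C1 drops to a single bond. A solvent model enters by single points alone, on the geometries optimised in the gas phase; one level serves throughout, B3LYP-D3(BJ)/def2-SVP, and the energies are electronic; every barrier is taken from the reactant at its lowest located minimum. For this step a barrier of 24.1 kcal/mol in the gas phase stands beside one of 22.9 kcal/mol in a conductor-like polarizable continuum model of toluene: a change of -1.2 kcal/mol. Across the 318 steps counted in this class, the shift of the barrier has -0.9 kcal/mol as its median and -1.3 kcal/mol to -0.4 kcal/mol as the span of eight in ten; this step, itself counted, lies within that span. If a further step of this class is in question, the estimate of the barrier in the conductor-like model of toluene is the value in the gas phase less 0.9 kcal/mol; that estimate has a margin of 0.5 kcal/mol, the farthest that the span runs from its median; the margin is on the shift alone, not on how true the continuum model is; more than half of the median shift is margin here (0.5 kcal/mol of 0.9 kcal/mol): the direction carries to a further step, the size much less so. On the present step 24.1 kcal/mol less 0.9 kcal/mol comes out at 23.2 kcal/mol; the barrier computed in the conductor-like model of toluene is 22.9 kcal/mol, a distance of 0.3 kcal/mol, inside the margin; the barrier in the gas phase, left as it is, lies 1.2 kcal/mol from the value computed in the conductor-like model of toluene.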